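`C[Si](C)(C)[C@H:9]([CH:6]=[CH2:8])[O:7][C:1]#[N:4]>>C[Si](C)(C)/[CH:9]=[CH:6]\[CH2:8][N:4]=[C:1]=[O:7]`

Of the bond between the cyanate oxygen and the silyl-bearing carbon and the bond between the cyanate nitrogen and the terminal vinyl carbon, which has come furthest at the transition state?

As drawn, the reactant is an allylic cyanate whose oxygen-bearing carbon also holds a trimethylsilyl group and a vinyl group, `C[Si](C)(C)[C@H:9]([CH:6]=[CH2:8])[O:7][C:1]#[N:4]`; the product is an allylic isocyanate with the silyl group on the alkene, `C[Si](C)(C)/[CH:9]=[CH:6]\[CH2:8][N:4]=[C:1]=[O:7]`. N4-C8 forms and O7-C9 breaks, and the reacting atoms form a ring of six atoms at the transition state.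

Bond by bond, the Wiberg order (IAO basis, at B3LYP-D3(BJ)/def2-SVP) at the reactant end of the path, then at the transition state, then at the product end: N4-C8 0.00, 0.16, 0.98; O7-C9 0.86, 0.34, 0.00; C1-O7 1.20, 1.49, 1.86; C9-C6 1.04, 1.36, 1.95; N4-C1 2.72, 2.41, 2.00; C6-C8 1.95, 1.61, 1.00.

In the drawing O7-C9 ties the cyanate oxygen to the carbon next to silicon, and N4-C8 joins the cyanate nitrogen to the methylene end of the vinyl group; at the transition state O7-C9, which breaks, has gone through 60% of its change in bond order, the most among the bonds that form or break, and N4-C8, which forms, through 17%, the least.

Over the bonds that form or break (N4-C8 and O7-C9), and not over those that only change their order, the synchronicity at the transition state comes to 0.43; at 1 all of them would have gone through the same share of their change in bond order.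

Atom by atom, the IAO charge, at B3LYP-D3(BJ)/def2-SVP, in e at the reactant end of the path, the transition state, the product end: N4 -0.33, -0.40, -0.31; C1 0.29, 0.35, 0.49; O7 -0.28, -0.39, -0.37; C9 -0.17, -0.23, -0.41; C6 -0.14, -0.16, -0.13; C8 -0.30, -0.15, -0.13.

O7 is the oxygen that stands between the cyanate carbon and the allylic carbon in the reactant and becomes the carbonyl oxygen of the isocyanate group; among the labelled atoms O7 has become more negative by 0.11 e on the way to the transition state, more than any other.

C8 is the terminal alkene carbon of the reactant, neighbour of the inner vinyl carbon, and the methylene group bound to nitrogen in the product; among the labelled atoms C8 has become more positive by 0.15 e on the way to the transition state, more than any other.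

Added up over the changing bonds that end at one atom, the Wiberg orders at the reactant end of the path, at the transition state and at the product end come to: O7 (O7-C9 and C1-O7): 2.06, 1.83, 1.86, at the transition state neither lowest nor highest by as much as 0.10; C8 (N4-C8 and C6-C8): 1.95, 1.77, 1.98, lowest at the transition state.

For this migration of the cyanate group across the allyl unit the calculation gives a 17.4 kcal/mol barrier in electronic energy above the reactant at its lowest located minimum at ωB97M-V/def2-TZVP//B3LYP-D3(BJ)/def2-SVP in the gas phase.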